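`C[C-:7]=[N+:6]=[C:4](N)CO.[CH4:2]`

Look with me at the ring in which the bonds change. At the saddle point the reacting atoms form a ring of five: C2, H2, C4, N6 and C7. Where do these atoms come from? C7, N6 and C4 are a chain of three atoms in `C[C-:7]=[N+:6]=[C:4](N)CO`, with the formal negative charge on C7 and the formal positive charge on N6. C2 and H2 belong to the second molecule, `[CH4:2]`.

What has to happen for `C[C:7](=[N:6][CH:4](N)CO)[CH3:2]` to appear? Read it off the drawings. C2-H2 breaks. C2-C7 forms, which puts a second methyl group on C7. C4-H2 forms, and C4 now carries the hydrogen next to its amino group and its hydroxymethyl group. C4-N6 drops to a single bond. Both formal charges are gone in the product.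

You now have the step, and all structures along it were optimised at B3LYP-D3(BJ)/def2-SVP. Every other level you will meet is a single point on those structures. Two questions are open. How high is the barrier at the geometry's own level? And how does the number move when the level changes?

A word on conventions: what follows is electronic energy at B3LYP-D3(BJ)/def2-SVP in the gas phase wherever nothing else is named, with each barrier counted from the separated molecules. For the saddle point the calculation gives a barrier in electronic energy above the separated molecules at B3LYP-D3(BJ)/def2-SVP in the gas phase that comes to 38.0 kcal/mol.

Now we turn to the other levels. What does the next one do with the same structures? You get a barrier in electronic energy above the separated molecules at M06-2X/def2-TZVP//B3LYP-D3(BJ)/def2-SVP in the gas phase that comes to 42.1 kcal/mol. Against the geometry's own level, in electronic energy in the gas phase, the change from B3LYP-D3(BJ)/def2-SVP to M06-2X/def2-TZVP//B3LYP-D3(BJ)/def2-SVP raises the barrier, counted from the separated molecules, by 4.1 kcal/mol.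

And the remaining one? Here the result is a barrier in electronic energy above the separated molecules at ωB97M-V/def2-TZVP//B3LYP-D3(BJ)/def2-SVP in the gas phase that comes to 41.1 kcal/mol. Set beside the starting value, in electronic energy in the gas phase, the change from B3LYP-D3(BJ)/def2-SVP to ωB97M-V/def2-TZVP//B3LYP-D3(BJ)/def2-SVP raises the barrier, counted from the separated molecules, by 3.1 kcal/mol.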